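Let us look at what we have on the board: `O=C1CC[N+:6](=[CH2:3])[N-:7]1.CC[C:5]#[C:1]C>>CC[C:5]1=[C:1](C)[CH2:3][N:6]2CCC(=O)[N:7]21`. On the left, C3 is a bare methylene end, doubly bonded to N6, and N6 bears the formal positive charge. N7 is its neighbour in a five-membered ring; it bears the formal negative charge and is bonded to the carbonyl carbon of that ring. In the alkyne, C1 carries a methyl group and C5 carries an ethyl group. As drawn, from left to right, this step is a 1,3-dipolar cycloaddition of an azomethine imine to an alkyne.

Two bonds form, C3-C1 and N7-C5. C3-N6 drops to a single bond, and C1-C5, a triple bond on the left, is a double bond on the right. The product has a new five-membered ring, which runs through C3, C1, C5, N7 and N6, with the methyl group and the ethyl group on its two alkene carbons.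

The calculation optimises the saddle point and the minima on both sides at B3LYP-D3(BJ)/def2-SVP, and every other level here is a single point on those geometries. So we have three questions for the board. How high is the barrier at the geometry's own level? What does each of the other levels give for this one saddle point, and for the reaction energy? How far does each of them stand from the geometry's own level?

The setting, unless another is named: electronic energy, B3LYP-D3(BJ)/def2-SVP, the gas phase, with a barrier measured from the separated molecules. We start the column with a 6.7 kcal/mol barrier above the separated molecules, in electronic energy at B3LYP-D3(BJ)/def2-SVP in the gas phase. A change of basis set alone brings a 5.8 kcal/mol barrier above the separated molecules, in electronic energy at B3LYP-D3(BJ)/6-31G(d)//B3LYP-D3(BJ)/def2-SVP in the gas phase. A change of functional alone brings a 5.6 kcal/mol barrier above the separated molecules, in electronic energy at PBE0-D3(BJ)/def2-SVP//B3LYP-D3(BJ)/def2-SVP in the gas phase. The next level in the column gives a 10.3 kcal/mol barrier above the separated molecules, in electronic energy at M06-2X/6-311+G(d,p)//B3LYP-D3(BJ)/def2-SVP in the gas phase. Two levels close the column, and they differ in basis set: the calculation has an 11.2 kcal/mol barrier above the separated molecules, in electronic energy at ωB97X-D/6-311+G(d,p)//B3LYP-D3(BJ)/def2-SVP in the gas phase for one of them. The other comes to a 13.3 kcal/mol barrier above the separated molecules, in electronic energy at ωB97X-D/def2-TZVP//B3LYP-D3(BJ)/def2-SVP in the gas phase.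

Now the reaction energies, in the order we have just used. We begin this column with a -60.8 kcal/mol reaction energy between the separate, relaxed molecules of the two sides, in electronic energy at B3LYP-D3(BJ)/def2-SVP in the gas phase. The change of basis set alone brings a -59.9 kcal/mol reaction energy between the separate, relaxed molecules of the two sides, in electronic energy at B3LYP-D3(BJ)/6-31G(d)//B3LYP-D3(BJ)/def2-SVP in the gas phase. The change of functional alone brings a -69.7 kcal/mol reaction energy between the separate, relaxed molecules of the two sides, in electronic energy at PBE0-D3(BJ)/def2-SVP//B3LYP-D3(BJ)/def2-SVP in the gas phase. The next level in the column gives a -57.2 kcal/mol reaction energy between the separate, relaxed molecules of the two sides, in electronic energy at M06-2X/6-311+G(d,p)//B3LYP-D3(BJ)/def2-SVP in the gas phase. Of the closing pair, one has a -60.0 kcal/mol reaction energy between the separate, relaxed molecules of the two sides, in electronic energy at ωB97X-D/6-311+G(d,p)//B3LYP-D3(BJ)/def2-SVP in the gas phase. The other comes to a -58.2 kcal/mol reaction energy between the separate, relaxed molecules of the two sides, in electronic energy at ωB97X-D/def2-TZVP//B3LYP-D3(BJ)/def2-SVP in the gas phase.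

That leaves our third question, and we take the barriers again, level by level, against the geometry's own. We begin with the basis set: in electronic energy in the gas phase, the change from B3LYP-D3(BJ)/def2-SVP to B3LYP-D3(BJ)/6-31G(d)//B3LYP-D3(BJ)/def2-SVP moves the barrier, counted from the separated molecules, by 0.9 kcal/mol: the two values count as about the same. Next, in electronic energy in the gas phase, the change from B3LYP-D3(BJ)/def2-SVP to PBE0-D3(BJ)/def2-SVP//B3LYP-D3(BJ)/def2-SVP lowers the barrier, counted from the separated molecules, by 1.1 kcal/mol. Then, in electronic energy in the gas phase, the change from B3LYP-D3(BJ)/def2-SVP to M06-2X/6-311+G(d,p)//B3LYP-D3(BJ)/def2-SVP raises the barrier, counted from the separated molecules, by 3.6 kcal/mol. For the closing pair, in electronic energy in the gas phase, the change from B3LYP-D3(BJ)/def2-SVP to ωB97X-D/6-311+G(d,p)//B3LYP-D3(BJ)/def2-SVP raises the barrier, counted from the separated molecules, by 4.5 kcal/mol. And in electronic energy in the gas phase, the change from B3LYP-D3(BJ)/def2-SVP to ωB97X-D/def2-TZVP//B3LYP-D3(BJ)/def2-SVP raises the barrier, counted from the separated molecules, by 6.6 kcal/mol.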